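A methoxy group and a fluorine atom sit on the two neighbouring carbons that react in `C[O:7][C:8][CH2:6]F>>C[O:7]/[CH:8]=[CH:6]/F`. As drawn, from left to right, this step is a 1,2-shift of hydrogen in a singlet carbene.

What does the reactant hold at its reacting atoms? In `C[O:7][C:8][CH2:6]F`, C8 carries two bonds as drawn, one to O7 and one to C6. O7 links C8 to a methyl group, so the methoxy group stands directly on the carbene carbon. C6 is a saturated carbon with four substituents: C8, the fluorine atom, H6 and a second hydrogen that bears no label.

Which atom changes its partner? H6 is that atom: it is bonded to C6 in the reactant and to C8 in the product. The fluorine atom and the unnamed hydrogen stay on C6, and the methoxy group stays on C8.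

Which bonds change? H6-C8 forms and H6-C6 breaks, so one bond is made and one is lost, and both involve the same hydrogen. C6-C8 rises to a double bond. O7-C8 is drawn as a single bond on both sides of the arrow. The methyl group and the bond that holds it to O7 stand outside the change.

What is new in the product? `C[O:7]/[CH:8]=[CH:6]/F` has a carbon-carbon double bond between C6 and C8. C8 now bears a hydrogen, the former H6, beside its methoxy group; C6 bears the fluorine atom and one hydrogen.

B3LYP-D3(BJ)/def2-SVP, gas phase, for energies, geometries and harmonic frequencies alike; in this class one molecule passes through the saddle point, and both barriers count from the reactant at its lowest located minimum. The energy that vibrations keep at absolute zero, the zero-point energy, differs between starting point and saddle point: that difference is added. In electronic energy 25.6 kcal/mol, with zero-point energy 23.3 kcal/mol: this reaction's correction comes to -2.3 kcal/mol. Four in five of 117 counted reactions of the class show a correction from -2.6 kcal/mol to -1.6 kcal/mol, median -2.0 kcal/mol. Taking 2.0 kcal/mol off the electronic barrier of each of these reactions gave the one with zero-point energy to within 0.6 kcal/mol in at least four cases in five: the margin to keep. For this reaction the median correction gives 23.6 kcal/mol, the computed barrier 23.3 kcal/mol: a gap of 0.3 kcal/mol, inside the margin.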